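Which ring of atoms carries the bond changes at the saddle point? The reaction is drawn as `[CH:4]#[N+:7][O-:9].CO[C:2]1=[CH:1]CCCC1=O>>CO[C@:2]12C(=O)CCC[C@H:1]1[O:9][N:7]=[CH:4]2`. Five atoms make up that ring at the transition state: C4, N7 and O9 of one partner, C1 and C2 of the other.

What does each partner bring to it? `[CH:4]#[N+:7][O-:9]` is a nitrile oxide. C4 carries a hydrogen and is joined by a triple bond to N7; N7 bears a formal positive charge and is joined by a single bond to O9, which bears the formal negative charge. `CO[C:2]1=[CH:1]CCCC1=O` is a ketone built on a six-membered carbon ring. The double bond of that ring lies between C1 and C2. C2 carries the methoxy group and stands next to the carbonyl carbon, while C1 carries a hydrogen and stands next to a methylene group of the ring.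

Which ends meet? The drawn product settles this. C4 is bonded to C2, the carbon with the methoxy group, and O9 is bonded to C1, the carbon with the hydrogen. The carbon end of the three-atom unit therefore meets one end of the double bond, and its oxygen end meets the other, in the same step.

What stands at the far side of the ring? In `CO[C@@:2]12[CH:4]=[N:7][O:9][C@@H:1]1CCCC2=O` the six-membered carbon ring and its ketone remain. C2 has no hydrogen and holds four bonds: to the methoxy oxygen, the carbonyl carbon, C1 and C4. C1 holds O9, C2, a methylene carbon and its hydrogen. C4 keeps its hydrogen and is double-bonded to N7. The product's other ring runs through C2, C4, N7, O9 and C1 and shares C2-C1 with the carbon ring. N7 and O9 carry no formal charge as drawn in the product.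

Does anything else take part? No bond to hydrogen changes, and the methoxy group and the ketone stay as drawn.

Energies are electronic, at B3LYP-D3(BJ)/def2-SVP; the barrier is counted from the complex of the two partners; each number in a solvent rests on single points at the gas-phase geometries and is set against the gas phase; 0.5 kcal/mol or less counts as about the same. The calculation gives this step a barrier of 24.7 kcal/mol in the gas phase.

In acetonitrile the conductor-like model lowers the barrier by 1.4 kcal/mol and SMD lowers it by 1.7 kcal/mol. In toluene the conductor-like model lowers the barrier by 0.7 kcal/mol and SMD lowers it by 0.4 kcal/mol: the second counts as about the same as in the gas phase. Acetonitrile leaves the barrier 0.7 kcal/mol below where toluene leaves it, both in the conductor-like model.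

The charges are IAO charges. The labelled atoms are C4, N7 and O9 of the nitrile oxide and C1 and C2 of the ring, and at them C4-C2 forms, O9-C1 forms, C2-C1 drops to a single bond and C4-N7 drops to a double bond. At the transition state the labelled atoms bear 0.31 e less charge, signs aside, than at the reactant end of the path. Take 100 steps computed alike whose labelled atoms bear over 0.10 e less charge, signs aside, at the transition state: acetonitrile in the conductor-like model lowers the barrier in 31 of them, leaves it about the same in 36 and raises it in 33; this step is among the 31 with the lower barrier; in SMD acetonitrile lowers this step's barrier.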